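`O=C[C:8]1=[C:4](c2ccccc2)[CH2:2][N:9]=[N:3][CH2:1]1>>O=C[C:8]([C:4](c1ccccc1)=[CH2:2])=[CH2:1].[N:9]#[N:3]`

`FC(F)(F)[C:8]1=[C:4](c2ccccc2)[CH2:2][N:9]=[N:3][CH2:1]1>>FC(F)(F)[C:8]([C:4](c1ccccc1)=[CH2:2])=[CH2:1].[N:9]#[N:3]`

The two reactions shown share their class: either one, taken from left to right as drawn, is a retro-Diels-Alder loss of dinitrogen from a 3,6-dihydropyridazine to a diene.

Both reactions start from the same six-membered ring, running C1, N3, N9, C2, C4, C8 and back to C1, with a phenyl group on C4. C1 and C2 are the two methylene carbons of that ring. The left-hand side of each reaction is this one ring compound. The right-hand side of each is two separate molecules: an open-chain diene and dinitrogen, the latter made up of N3 and N9.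

Reading across the arrow, the changes are the same for the formyl member and the trifluoromethyl member. C2-N9 and C1-N3 break, and the ring is gone. C2-C4 rises to a double bond, and so does C8-C1. C4-C8 drops to a single bond. N3-N9 rises to a triple bond.

The one group that is changed sits on C8: a formyl group in the formyl member, a trifluoromethyl group in the trifluoromethyl member. On the left-hand side, C8 is a ring carbon, so the group stands directly on an atom whose bonds change, and next to C1 and C4. N3 and C2 are further off, and N9 further off again. On the right-hand side, the group stands on the same carbon, now an inner carbon of the diene, and the nitrogens have left the molecule that carries it.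

What is compared throughout is the electronic reaction energy in the gas phase; reactants and products keep the structures optimised at B3LYP-D3(BJ)/def2-SVP, at whichever level their energy is computed; two reaction energies within 1.0 kcal/mol of each other are too close to call; otherwise the more negative one is named as the lower; for both members the reaction energy is taken between the separate, relaxed molecules of the two sides, right-hand side less left-hand side.

At B3LYP/def2-SVP the formyl member shows a reaction energy of -30.4 kcal/mol, the trifluoromethyl member one of -33.2 kcal/mol: a difference of 2.8 kcal/mol, and the trifluoromethyl member lies lower.

At B3LYP-D3(BJ)/def2-SVP the reaction energy of the formyl member is -26.6 kcal/mol and that of the trifluoromethyl member -29.3 kcal/mol; the trifluoromethyl member's reaction energy is the lower of the two, by 2.7 kcal/mol.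

The difference, the trifluoromethyl member's reaction energy less the formyl member's, is what a formal exchange would cost or give: the trifluoromethyl member's reaction forwards together with the formyl member's backwards.

Putting B3LYP-D3(BJ)/def2-SVP in place of B3LYP/def2-SVP shifts the formyl member's reaction energy by +3.8 kcal/mol and the trifluoromethyl member's by +3.9 kcal/mol: the difference goes from -2.8 kcal/mol to -2.7 kcal/mol, a change of 0.1 kcal/mol.

In this class, where 315 pairs of 253 reactions are counted, one reaction energy shifts by 4.3 kcal/mol and a pair's difference by 0.4 kcal/mol (median sizes); in eight pairs out of ten the difference changes by 0.9 kcal/mol at most; a lower member can be named at B3LYP/def2-SVP in 237 pairs: at B3LYP-D3(BJ)/def2-SVP the same member is lower in 217, the other in none, and the call is too close in 20; this pair is one of the pairs counted for the class.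

Looking ahead to the next pair of this class, no correction is applied: the difference at B3LYP/def2-SVP is taken over at B3LYP-D3(BJ)/def2-SVP, and eight times out of ten that misses by 0.9 kcal/mol or less; the ranking is kept in 217 of 237 ranked pairs; for a single reaction energy the median shift is 4.3 kcal/mol: at least twice a difference's 0.4 kcal/mol; the counts compare one setting with the other and give no verdict on either level.

The rule, applied to this pair, misses by 0.1 kcal/mol, within the 0.9 kcal/mol allowed; at B3LYP/def2-SVP as at B3LYP-D3(BJ)/def2-SVP, the lower reaction energy belongs to the trifluoromethyl member.

How often such an estimate holds was counted on some computed cases of the class; for further cases it may hold less often.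

The reaction energies are better taken from ωB97M-V/def2-TZVP, which on the same geometries gives -33.1 kcal/mol for the formyl member and -35.8 kcal/mol for the trifluoromethyl member.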